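`C[N-:8][N+:7]#[C:3]C(F)(F)F.CO/[CH:6]=[CH:9]/C`

Two bonds have to be made, C3-C9 and N8-C6, and none has to be broken outright. The partners are `C[N-:8][N+:7]#[C:3]C(F)(F)F`, in which C3, N7 and N8 stand in a row, and `CO/[CH:6]=[CH:9]/C`, whose double bond joins C6 and C9. The product is `CO[C@@H:6]1[N:8](C)[N:7]=[C:3](C(F)(F)F)[C@H:9]1C`.

What can be read off the drawings? C3 carries the trifluoromethyl group and N8 carries a methyl group and the formal negative charge, while N7 between them carries the formal positive charge. On the alkene, C6 bears the methoxy group and C9 bears a methyl group. The product holds a ring of five atoms, made up of C3, N7, N8, C6 and C9. In the drawings C9-C6 drops to a single bond, and the bond between C3 and N7, drawn triple at the start, is drawn double in the ring.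

Three questions are open. Do the two new bonds change together or one after the other? Where on the path does the top of the energy lie? How high is that top?

Two conventions are needed for the walk along the path. For the energies, the level is B3LYP-D3(BJ)/def2-SVP in the gas phase and the energies are given in electronic energy, unless something else is named; a barrier is counted from the complex of the two partners. For the bonds, bond orders are Wiberg bond orders in the IAO basis.

The question of position comes up as soon as the path is entered from the reactant end. In the calculation the transition state lies at 17% of the stretch of the path in which the bonds change. The reacting atoms form a ring of five atoms there.

How high is this point? The path itself has a barrier of 7.5 kcal/mol in electronic energy above the complex of the two partners at B3LYP-D3(BJ)/def2-SVP in the gas phase. A single-point energy on the same geometry gives a barrier of 11.1 kcal/mol in electronic energy above the complex of the two partners at ωB97M-V/def2-TZVP//B3LYP-D3(BJ)/def2-SVP in the gas phase.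

Now the two gaps themselves. There are two distances to watch, the one between the two carbon atoms and the one between nitrogen and carbon, each with its bond order. A point just past the top is a good place to look at both: at 25% of the stretch of the path in which the bonds change the electronic energy at B3LYP-D3(BJ)/def2-SVP in the gas phase is 6.3 kcal/mol above the complex of the two partners, with C3-C9 at 2.09 Å (bond order 0.42), N8-C6 at 2.70 Å (0.16).

Is there a sequence in the two closures? As for the order, along the path C3-C9 changes before N8-C6. The computed markers of progress can be set side by side: C3-C9 reaches half of its change at 28% of the stretch of the path in which the bonds change, and N8-C6 reaches half of its change at 67% of that stretch.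

What remains is the product end of the stretch. The things to look at there are again the two distances, their bond orders, and the energy relative to the complex. The computed path shows that at 99% of the stretch of the path in which the bonds change the electronic energy at B3LYP-D3(BJ)/def2-SVP in the gas phase is 43.9 kcal/mol below the complex of the two partners, with C3-C9 at 1.51 Å (bond order 0.98), N8-C6 at 1.61 Å (0.86).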